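`C[CH:4]=[C:6]=N.O=[CH:9][OH:5]`

Look at the ring of four atoms in which the bonds change: C4, C6, C9 and O5. Here is the reaction as drawn: `C[CH:4]=[C:6]=N.O=[CH:9][OH:5]>>[H]/N=[C:6](\[CH:9]=O)[CH:4](C)[OH:5]`. Take the left side with me. One molecule has C4 carrying a methyl group and a double bond to C6, and C6 carries a double bond to nitrogen. The other has C9 carrying a doubly bound oxygen and the hydroxyl oxygen O5. On the right you see one molecule, with C6 joined to both C4 and C9, and with O5 standing on C4 as a hydroxyl group. Now read the changes off the two sides. C6-C9 forms, C4-O5 forms, C9-O5 breaks, and C4-C6 drops to a single bond. So O5 has gone over from C9 to C4, and C9 has gone over to C6. Notice that the ring holds all three bonds that form or break, and C4-C6 as well. The nitrogen stands outside the ring, and so do the methyl group and the doubly bound oxygen on C9. Both of those groups stay as they are, and the hydrogen on O5 stays on O5.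

Let us walk the path. The level is B3LYP-D3(BJ)/def2-SVP in the gas phase and the energies are given in electronic energy, unless something else is named; a barrier is counted from the complex of the two partners. By bond order is meant the Wiberg bond order in the IAO basis, by charge the IAO charge. Keep your eye on C6-C9, C4-O5 and C9-O5. At 1% of the stretch of the path in which the bonds change the electronic energy at B3LYP-D3(BJ)/def2-SVP in the gas phase is 24.7 kcal/mol above the complex of the two partners, with C6-C9 at 2.25 Å (bond order 0.08), C4-O5 at 2.45 Å (0.01), C9-O5 at 1.35 Å (1.06).

Where does the transition state lie? The transition state lies at 40% of the stretch of the path in which the bonds change. How high does it stand? The calculation gives a 63.3 kcal/mol barrier in electronic energy above the complex of the two partners at B3LYP-D3(BJ)/def2-SVP in the gas phase, and next to it a 66.7 kcal/mol barrier in electronic energy above the complex of the two partners at ωB97M-V/def2-TZVP//B3LYP-D3(BJ)/def2-SVP in the gas phase.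

How far have the three bonds come at that saddle point? The three forming and breaking bonds have made 45% of their change in bond order at the transition state, on average: by that measure (under 40% early, over 60% late) it is central; where it lies on the way, in per cent of the stretch, is another measure. Which of the two new bonds has come further there? C6-C9 is further along than C4-O5 at the transition state. And how does C6-C9 stand against the breaking bond? At the transition state, C6-C9 is further along than C9-O5.

Do the bonds change together or one after the other? Along the path C6-C9 changes before C4-O5, and along the path C6-C9 changes before C9-O5. Where does each bond reach the middle of its change? C6-C9 reaches half of its change at 30% of the stretch of the path in which the bonds change; C4-O5 reaches half of its change at 49% of that stretch; C9-O5 reaches half of its change at 50% of that stretch. Along the path the bonds change in one stage.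

Now look again at C4-O5 and C9-O5, the two bonds at O5. At 99% of the stretch of the path in which the bonds change the electronic energy at B3LYP-D3(BJ)/def2-SVP in the gas phase is 10.2 kcal/mol above the complex of the two partners, with C6-C9 at 1.52 Å (bond order 0.93), C4-O5 at 1.45 Å (0.93), C9-O5 at 2.16 Å (0.11). At 99% of that stretch the path is not yet at its end: the energy there lies 13.5 kcal/mol above the minimum at the product end of the path. The calculation gives a -3.3 kcal/mol reaction energy in electronic energy between the minima at the two ends of the path at B3LYP-D3(BJ)/def2-SVP in the gas phase.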